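Start with the drawing and with what sits on the atoms that react: `O=C(C(F)(F)F)[C:4]1([N+:5](=[O:3])[O-:1])CC[CH2:7]1>>O=C(C(F)(F)F)[C:4]1=[CH:7]CC1.[N:5](=[O:3])[OH:1]`. On the left, C4 is a ring carbon with no hydrogen of its own. It carries two groups: the nitro group, bonded through N5, and a ketone carbonyl group whose carbon also bears a trifluoromethyl group. C4 belongs to a four-membered carbon ring. Right next to it in that ring stands C7, a methylene carbon, and H7 is one of its two hydrogens. N5 has the formal positive charge and holds two oxygens: O1, with the formal negative charge, and O3, doubly bonded.

On the right the ring is still there and the ketone group still stands on C4. The nitro group has left the ring and taken H7 with it: the former H7 now sits on O1, in nitrous acid. One bond forms, H7-O1. Two break, H7-C7 and C4-N5. C7-C4 rises to a double bond.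

As drawn, from left to right, this step is a five-centre loss of nitrous acid from a nitroalkane.

How high is the saddle point of this step? Where do the products lie relative to the start? And how far apart do those figures stand from one level of theory to the next?

The saddle point and the minima on both sides were optimised at B3LYP-D3(BJ)/def2-SVP, and that is the level to read first. The setting, unless another is named: electronic energy, B3LYP-D3(BJ)/def2-SVP, the gas phase, with a barrier measured from the reactant at its lowest located minimum. The calculation finds a barrier that comes to 45.5 kcal/mol above the reactant at its lowest located minimum, in electronic energy at B3LYP-D3(BJ)/def2-SVP in the gas phase for this step. For the full step from left to right there is a reaction energy of 24.5 kcal/mol between the separate, relaxed molecules of the two sides, in electronic energy at B3LYP-D3(BJ)/def2-SVP in the gas phase.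

Two further levels come as single points on those optimised structures. Taking M06-2X/6-31G(d) first, the step has a barrier that comes to 54.8 kcal/mol above the reactant at its lowest located minimum, in electronic energy at M06-2X/6-31G(d)//B3LYP-D3(BJ)/def2-SVP in the gas phase. From left to right it carries a reaction energy of 25.1 kcal/mol between the separate, relaxed molecules of the two sides, in electronic energy at M06-2X/6-31G(d)//B3LYP-D3(BJ)/def2-SVP in the gas phase. From B3LYP-D3(BJ)/def2-SVP to M06-2X/6-31G(d)//B3LYP-D3(BJ)/def2-SVP the barrier, counted from the reactant at its lowest located minimum, rises by 9.3 kcal/mol; both barriers are in electronic energy in the gas phase.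

The second single point brings in PBE0-D3(BJ)/def2-SVP. Here the step has a barrier that comes to 48.5 kcal/mol above the reactant at its lowest located minimum, in electronic energy at PBE0-D3(BJ)/def2-SVP//B3LYP-D3(BJ)/def2-SVP in the gas phase. From left to right it carries a reaction energy of 29.2 kcal/mol between the separate, relaxed molecules of the two sides, in electronic energy at PBE0-D3(BJ)/def2-SVP//B3LYP-D3(BJ)/def2-SVP in the gas phase. From B3LYP-D3(BJ)/def2-SVP to PBE0-D3(BJ)/def2-SVP//B3LYP-D3(BJ)/def2-SVP the barrier, counted from the reactant at its lowest located minimum, rises by 3.0 kcal/mol; both barriers are in electronic energy in the gas phase.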